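`C=C/[CH:5]=[N+:9](/C)[O-:1].C[C:8](C)=[N:2]CC#N`

The ring in which the bonds change holds five atoms, C5, N9 and O1 from one partner and N2 and C8 from the other, and the step is drawn as `C=C/[CH:5]=[N+:9](/C)[O-:1].C[C:8](C)=[N:2]CC#N>>C=C[C@@H:5]1[N:9](C)[O:1][C:8](C)(C)[N:2]1CC#N`. The step drawn here, read from left to right, is a 1,3-dipolar cycloaddition of a nitrone to an imine.

In the nitrone, C5 carries a vinyl group and a hydrogen and is doubly bonded to N9. N9 carries a methyl group and the formal positive charge, and O1, bonded to N9, carries the formal negative charge. In the imine, C8 carries two methyl groups and is doubly bonded to N2, and N2 carries the cyanomethyl group, in which a methylene link joins N2 to the cyano group.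

Two bonds form, C5-N2 and O1-C8. They join the two outer atoms of the chain C5, N9, O1 to the two atoms of the imine's double bond. In the drawing, C5-N9 drops to a single bond, and N2-C8 drops to a single bond. In the product as drawn, the ring runs C5, N9, O1, C8, N2 and back to C5, with single bonds all the way round. C5 keeps the vinyl group, C8 both methyl groups, N9 its methyl group and N2 the cyanomethyl group, and the formal charges are gone. The transition state in the calculation is the exo one.

For the numbers that come, unless something else is named, barriers are counted from the complex of the two partners and given in electronic energy, in the gas phase, at B3LYP-D3(BJ)/def2-SVP, and the bond orders are of Wiberg's kind, in the IAO basis. The path is read through the two pairs of atoms that must become bonded, C5 with N2 and O1 with C8.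

Where do these two pairs stand near the start of the stretch? The point at 2% of the stretch of the path in which the bonds change has an electronic energy at B3LYP-D3(BJ)/def2-SVP in the gas phase of 10.1 kcal/mol above the complex of the two partners, with 2.76 Å for C5-N2 (bond order 0.03), 2.41 Å for O1-C8 (0.07).

Where does the transition state lie? 57% of the stretch of the path in which the bonds change lies before the transition state.

How far have the two forming bonds come there? The two forming bonds have made 46% of their change in bond order at the transition state, on average: by that measure (under 40% early, over 60% late) it is central; where it lies on the way, in per cent of the stretch, is another measure.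

How high is the barrier at that point? The calculation arrives at a 25.5 kcal/mol barrier at B3LYP-D3(BJ)/def2-SVP in the gas phase, in electronic energy, above the complex of the two partners. Beside it stands a 25.8 kcal/mol barrier at ωB97M-V/def2-TZVP//B3LYP-D3(BJ)/def2-SVP in the gas phase, in electronic energy, above the complex of the two partners. The path has a single stage.

Past the transition state, C5 and N2, and O1 and C8, are the atoms to read once more. The point at 98% of the stretch of the path in which the bonds change has an electronic energy at B3LYP-D3(BJ)/def2-SVP in the gas phase of 3.9 kcal/mol above the complex of the two partners, with 1.62 Å for C5-N2 (bond order 0.86), 1.49 Å for O1-C8 (0.88). The point at 98% of that stretch is not the path's end: its energy stands 7.8 kcal/mol above the minimum at the product end of the path. The step has a -3.9 kcal/mol reaction energy at B3LYP-D3(BJ)/def2-SVP in the gas phase, in electronic energy, between the minima at the two ends of the path.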